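`[Pd+:3]([c:2]1ccc(CNC(=O)[C@H](C#N)C(C)(C)C)cc1)(<-[P:4](C(C)(C)C)(C(C)(C)C)C(C)(C)C)<-[OH:6][B-:5]1([c:1]2ccc(F)cc2)OCCO1`

A: On both sides of the step, O6 sits on both Pd3 and B5, the glycol ring on B5 stays closed, and the side chain with its amide, nitrile and tert-butyl group stays untouched.

B: Here is the step. `[Pd+:3]([c:2]1ccc(CNC(=O)[C@H](C#N)C(C)(C)C)cc1)(<-[P:4](C(C)(C)C)(C(C)(C)C)C(C)(C)C)<-[OH:6][B-:5]1([c:1]2ccc(F)cc2)OCCO1>>[Pd:3]([c:2]1ccc(CNC(=O)[C@H](C#N)C(C)(C)C)cc1)(<-[P:4](C(C)(C)C)(C(C)(C)C)C(C)(C)C)([c:1]1ccc(F)cc1)<-[OH:6][B:5]1OCCO1`

A: Pd3 starts with the aryl ring at C2 and with O6 of the boronate. Pd3 carries tri-tert-butylphosphine through P4. B5 starts with the fluorophenyl ring at C1, with O6 and with the glycol oxygens. The step is a transmetalation, in which an aryl group moves from boron to palladium. Pd3-C1 forms and C1-B5 breaks.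

B: Now the blind forecast, made from the drawing alone.

A: The forecaster saw a T-shaped Pd3 holding C2, the phosphine and O6, with an open site opposite P4, and reasoned that C1 could swing into that vacancy through a compact ring of Pd3, O6, B5 and C1. Nothing had to leave first and the bridging oxygen stayed on, which argued for a modest barrier. The electron-rich carbon–boron bond looked like a good donor to the cationic metal, with the fluorine counting for little, while ring strain and placing C1 opposite the strongly donating phosphine, among crowded tert-butyl groups, looked like the main costs. At the saddle point the forecaster pictured C1 bridging, its ring roughly perpendicular to the coordination plane, with the bond to B5 moderately stretched and the bond to Pd3 still long. The step looked clearly downhill, as charge separation vanishes in the gas phase, boron becomes a stabilised trigonal centre and a strong metal–aryl bond forms. Against that, the neutral boron ester was judged to hold on only weakly through O6, opposite C2, with the aryls mutually cis.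

B: Now the calculation. Barriers are gas-phase electronic energies above the starting form. The neural network potential OrbMol v2 stands in for ωB97M-V/def2-TZVPD throughout; only one starting conformer was followed. Only this step of the coupling was computed, starting from the bound boronate.

A: It gives an 8.8 kcal/mol barrier and a barrier of 12.8 kcal/mol for the way back. The guess for the barrier, 13.0 kcal/mol, lay 4.2 kcal/mol too high.

B: The end lies 4.0 kcal/mol below the start. The forecast of -16.0 kcal/mol for end minus start was 12.0 kcal/mol too low.

A: Then the geometry. Pd3-C1 goes from 2.35 Å before the step to 2.14 Å at the saddle point and to 2.02 Å after the step. For the forming bond at the saddle point the guess was 2.30 Å, 0.16 Å too long.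

B: C1-B5 is 1.64 Å before the step and 1.98 Å at the saddle point. The forecast of 1.85 Å for the breaking bond at the saddle point was 0.13 Å too short.

A: The angle Pd3-C1-B5 goes from 85° before the step to 77° at the saddle point. Before the step Pd3-O6 is 2.16 Å, at the saddle point 2.21 Å. B5-O6 moves from 1.55 Å through 1.46 Å at the saddle point to 1.38 Å. Before the step Pd3-C2 is 1.96 Å, at the saddle point 1.96 Å, after the step 1.97 Å.

B: Around Pd3, C1 faces P4 and O6 faces C2 at the saddle point. The angle P4-Pd3-C1 is 177° at the saddle point and 179° after the step.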